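How high is the barrier in this one step? I write the step down before anything else: `[CH2:1][C@@]1(C(=O)Nc2ccc(/C(N)=N\[H])cc2)CC(c2cc(ccc2)/C(N)=N\[H])=NO1.COC([CH:9]=[CH2:6])=O>>[H]/N=C(/N)c1cc(C2=NO[C@](C(Nc3ccc(/C(=N\[H])N)cc3)=O)(C2)[CH2:1][CH2:6][CH:9]C(=O)OC)ccc1`. In kind, the step is an addition of a carbon radical to an alkene bearing an acceptor group. Now I read the drawn atoms. The substrate holds a five-membered ring with one oxygen and one nitrogen. One ring carbon bears three things I note: the ring oxygen, an amide group and the methylene carbon C1. C1 carries the unpaired electron. Two benzene rings carry amidine groups, and I set those aside. In the methyl acrylate, C6 is the bare methylene end of the double bond, and C9 bears the ester group. What has to change? One bond forms: C1-C6. C6-C9 falls to a single bond. In the product, the unpaired electron sits on C9, right beside the ester group.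

Now the saddle point. I ask two things. How long is the forming bond there? And how much has the double bond stretched? The structure has C1-C6 measuring 2.30 Å at the transition state, beside a C6-C9 separation of 1.35 Å at the saddle. I set the pictures on either side next to that: C6-C9 measuring 1.32 Å at the reactant end and C6-C9 measuring 1.48 Å at the path's product end. The new bond comes to C1-C6 measuring 1.54 Å at the product end.

I turn to the energy. For the terms: barriers count from the complex of both partners, in gas-phase free energy (low modes after Grimme, at 298 K and 1 atm). A neural network potential named OrbMol v2 produced both energies and geometries. The computation shows a 10.7 kcal/mol barrier. And where does the step finish? It carries a reaction energy of -21.9 kcal/mol, from start to end of the path. The barrier is counted from a single arrangement and conformer of the partners, and a lower one may exist. The potential was built to copy ωB97M-V in def2-TZVPD.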